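Let us start at the reactant end, with both partners still drawn whole. On the left of the board we have `C[CH:1]=[N+:7]=[N-:6]`, a chain of three reacting atoms: C1 carries a methyl group and a hydrogen, N7 sits in the middle with the formal positive charge, and N6 is the terminal nitrogen with the formal negative charge. On the right we have `C[C:8]1=[CH:2]C1`, a ring of three carbons whose double bond joins C8 and C2. C8 bears the methyl group, C2 bears a hydrogen.

Now the product, `C[C@@H:1]1[N:7]=[N:6][C@H:2]2C[C@@:8]12C`. C1 is bonded to C8 and N6 is bonded to C2, so a new ring has closed beside the small carbon ring, and the two rings share C8 and C2. We write the changes down. C1-C8 forms. N6-C2 forms. C8-C2 drops to a single bond, and C1-N7 drops to a single bond as well. At the saddle point the reacting atoms make a ring of five atoms: C1, N7, N6, C2 and C8.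

What do we want to know? Where along the path does the transition state lie? How high is it? Do the two new bonds change in one go, or is there a pause between them? And how do the two stand against each other at the top?

Two conventions go on the board. On bonding, bond orders are Wiberg bond orders in the IAO basis. On energies, what follows is electronic energy at B3LYP-D3(BJ)/def2-SVP in the gas phase wherever nothing else is named, with each barrier counted from the complex of the two partners.

We walk toward the top and look at the two gaps, carbon to carbon and nitrogen to carbon: at 25% of the stretch of the path in which the bonds change the electronic energy at B3LYP-D3(BJ)/def2-SVP in the gas phase is 11.0 kcal/mol above the complex of the two partners, with C1-C8 at 2.38 Å (bond order 0.22), N6-C2 at 2.41 Å (0.19). As for the top itself, the transition state lies at 29% of the stretch of the path in which the bonds change. In the calculation's own terms, judged by how far the bond changes have come, the transition state is early.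

For the height, the geometry's own level gives an 11.2 kcal/mol barrier in electronic energy above the complex of the two partners at B3LYP-D3(BJ)/def2-SVP in the gas phase. Beside it we write the single-point value on the same geometries, a 13.3 kcal/mol barrier in electronic energy above the complex of the two partners at ωB97M-V/def2-TZVP//B3LYP-D3(BJ)/def2-SVP in the gas phase.

Next, the two new bonds against each other: at the transition state, C1-C8 and N6-C2 are about equally far along. For each of them we can also mark its midpoint. C1-C8 reaches half of its change at 44% of the stretch of the path in which the bonds change, and N6-C2 reaches half of its change at 51% of that stretch. On the question of a pause, the path has a single stage.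

What remains is the product end, where we look at the same two distances once the new ring has closed: at 98% of the stretch of the path in which the bonds change the electronic energy at B3LYP-D3(BJ)/def2-SVP in the gas phase is 46.5 kcal/mol below the complex of the two partners, with C1-C8 at 1.58 Å (bond order 0.95), N6-C2 at 1.62 Å (0.92).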